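`O=[C:5]1[CH2:4]/[C:3](=C\OC(F)(F)F)[O:1]1>>O=[C:5]=[O:1].FC(F)(F)OC=[C:3]=[CH2:4]`

`CC(C)O/C=[C:3]1\[CH2:4][C:5](=O)[O:1]1>>CC(C)OC=[C:3]=[CH2:4].O=[C:5]=[O:1]`

One class holds both reactions shown: taken from left to right as drawn, either one is a loss of carbon dioxide from a 4-alkylidene beta-lactone to an allene.

Same in both, worth writing down once: the left-hand side is one molecule built on a four-membered ring of O1, C3, C4 and C5, with a carbonyl oxygen on C5 and an exocyclic carbon-carbon double bond on C3. The right-hand side is two molecules, carbon dioxide and an allene. Carbon dioxide holds C5, O1 and the carbonyl oxygen; the allene holds C3, C4 and the exocyclic carbon. Two ring bonds break, C4-C5 and O1-C3, and the ring is gone. C5-O1 rises to a double bond. C3-C4 rises to a double bond. Those two double bonds are what the right-hand side has and the left-hand side lacks, and C3 is the central carbon of the allene.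

The one change is the group on the exocyclic carbon: trifluoromethoxy in the trifluoromethoxy member, isopropoxy in the isopropoxy member. On the left-hand side of each, that carbon is next to C3, an atom whose bonds change, and the group stands on it. On the right-hand side the group stands on the allene's terminal carbon, again next to C3, at the end opposite C4.

A reaction energy is, for both members, the difference between the separate, relaxed molecules of the two sides, left-hand side subtracted from right-hand side; the level B3LYP-D3(BJ)/def2-SVP and electronic energy are common to the four reaction energies; the same structures, those optimised in the gas phase, are used in both media; lower means more negative or less positive, and a lower member is named only where the two differ by more than 1.0 kcal/mol.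

The trifluoromethoxy member's reaction energy in the gas phase amounts to 0.6 kcal/mol, the isopropoxy member's to -0.8 kcal/mol; the difference comes to 1.4 kcal/mol, and the lower value belongs to the isopropoxy member.

In a conductor-like polarizable continuum model of acetonitrile the reaction energy of the trifluoromethoxy member is 2.0 kcal/mol and that of the isopropoxy member 1.3 kcal/mol: a difference of 0.7 kcal/mol, too close to call.

Run the isopropoxy member's reaction forwards and the trifluoromethoxy member's backwards, on paper: the energy of that exchange is the isopropoxy member's reaction energy less the trifluoromethoxy member's.

From the gas phase to the conductor-like model of acetonitrile, +1.4 kcal/mol is the shift of the trifluoromethoxy member's reaction energy and +2.1 kcal/mol that of the isopropoxy member's; with its sign, the difference is -1.4 kcal/mol before and -0.7 kcal/mol after the change, 0.7 kcal/mol apart.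

From 44 reactions of this class 51 pairs were formed and counted: 0.6 kcal/mol is the median size of a difference's change, 1.4 kcal/mol that of a reaction energy's shift; in eight pairs out of ten the change is 1.2 kcal/mol or less; ranking is possible in the gas phase for 29 pairs: in the conductor-like model of acetonitrile the ranking comes out the same in 22, opposite in none, too close to call in 7; the pairs counted for the class include this pair.

If a pair is a new one of this class, the difference in the gas phase is kept as the estimate in the conductor-like model of acetonitrile, with 1.2 kcal/mol either way covering eight cases out of ten; of the 29 ranked pairs the ranking survives in 22; for a single reaction energy the median shift is 1.4 kcal/mol: at least twice a difference's 0.6 kcal/mol; whether the continuum model is right in itself, these counts do not say.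

For this pair the rule is off by 0.7 kcal/mol, a miss within the 1.2 kcal/mol that covers eight pairs in ten; the isopropoxy member lies lower in the gas phase, while in the conductor-like model of acetonitrile no lower member can be named.

How often such an estimate holds was counted on some computed cases of the class; for further cases it may hold less often.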